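Student: When someone quotes "the barrier" for bromofuran adding to methyl acrylate, which number do they mean?

Tutor: Start with the drawings. In `Br[c:8]1o[cH:5][cH:1][cH:6]1` the bromine sits on C8, next to the ring oxygen, while C5 on the other side of that oxygen carries only hydrogen. In `COC(=O)[CH:4]=[CH2:7]` the ester group sits on C4, and C7 is the methylene end. C8-C7 forms and C5-C4 forms, so the ring carbons and the alkene close a new ring bridged by the oxygen. C6-C1 rises to a double bond, and C7-C4 drops to a single bond. The product is `COC(=O)[C@@H]1C[C@@]2(Br)C=C[C@@H]1O2`. The reacting atoms form a ring of six at the transition state, which is exo with the acrylate s-cis.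

From the structures alone, the forecaster reasoned that the furan should be a reluctant diene, since the addition would spend the stabilisation of its ring. It thought the bromine would weaken the furan's donation toward the acrylate and should raise the climb. The forecaster judged that joining C5 to the ester-bearing C4 would be an electronic mismatch and should cost something further. The s-cis ester was expected to help slightly. For the reaction energy, the forecaster expected a release tempered by the lost ring stabilisation and the bridge.

Now a convention is needed: what follows is electronic energy at ωB97M-V/def2-TZVP on geometries from B3LYP-D3(BJ)/def2-SVP in the gas phase wherever nothing else is named, with each barrier counted from the separated molecules. For this saddle point the calculation finds an 18.7 kcal/mol barrier in electronic energy above the separated molecules at ωB97M-V/def2-TZVP//B3LYP-D3(BJ)/def2-SVP in the gas phase. On that climb, the blind forecast of 22.5 kcal/mol for the barrier in electronic energy above the separated molecules at ωB97M-V/def2-TZVP//B3LYP-D3(BJ)/def2-SVP in the gas phase came out 3.8 kcal/mol too high. The product side comes out with a -17.2 kcal/mol reaction energy in electronic energy between the separate, relaxed molecules of the two sides at ωB97M-V/def2-TZVP//B3LYP-D3(BJ)/def2-SVP in the gas phase. The blind forecast of -14.0 kcal/mol for the reaction energy in electronic energy between the separate, relaxed molecules of the two sides at ωB97M-V/def2-TZVP//B3LYP-D3(BJ)/def2-SVP in the gas phase came out 3.2 kcal/mol too high.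

Next, the starting point of the count. The two partners can form a complex, and from there the same saddle point shows a 23.2 kcal/mol barrier in electronic energy above the complex of the two partners at ωB97M-V/def2-TZVP//B3LYP-D3(BJ)/def2-SVP in the gas phase. At the level of the geometry itself, counted from the complex of the two partners the barrier in electronic energy at B3LYP-D3(BJ)/def2-SVP in the gas phase is 6.5 kcal/mol higher than counted from the separated molecules. Keep basis-set superposition in mind: with a double-zeta basis, partners that sit close use each other's basis functions, so the complex and the saddle point both come out a few kcal/mol too low relative to the separated molecules.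

Finally the level of theory, geometries unchanged: with the saddle point and the minima on both sides kept as optimised at B3LYP-D3(BJ)/def2-SVP, the barrier in electronic energy above the separated molecules in the gas phase comes to 15.2 kcal/mol at B3LYP-D3(BJ)/def2-SVP, 23.1 kcal/mol at B3LYP/6-31G(d), 15.4 kcal/mol at M06-2X/6-31G(d), 19.1 kcal/mol at M06-2X/def2-TZVP and 18.7 kcal/mol at ωB97M-V/def2-TZVP. Against the geometry's own level, going from B3LYP-D3(BJ)/def2-SVP to B3LYP/6-31G(d)//B3LYP-D3(BJ)/def2-SVP, in electronic energy in the gas phase, raises the barrier, counted from the separated molecules, by 7.8 kcal/mol. With another functional, going from B3LYP-D3(BJ)/def2-SVP to M06-2X/6-31G(d)//B3LYP-D3(BJ)/def2-SVP, in electronic energy in the gas phase, moves the barrier, counted from the separated molecules, by 0.1 kcal/mol, which counts as about the same. In its triple-zeta form, going from B3LYP-D3(BJ)/def2-SVP to M06-2X/def2-TZVP//B3LYP-D3(BJ)/def2-SVP, in electronic energy in the gas phase, raises the barrier, counted from the separated molecules, by 3.8 kcal/mol.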